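`C[S:6][O:9][CH2:2][C:4]#[C:3]c1cccc(C#N)c1`

A methyl group on sulfur S6, a methylene carbon C2 between oxygen O9 and the alkyne, and a benzene ring on the alkyne carbon C3 stand at and beside the reacting atoms in `C[S:6][O:9][CH2:2][C:4]#[C:3]c1cccc(C#N)c1>>C[S@:6](=[O:9])[C:3](c1cccc(C#N)c1)=[C:4]=[CH2:2]`. The step drawn here, read from left to right, is a [2,3]-sigmatropic rearrangement of a propargylic sulfenate to an allenyl sulfoxide.

The reactant is an open chain that runs from the methyl group through S6, O9, C2, C4 and C3 to the benzene ring. S6 carries two single bonds, one to the methyl carbon and one to O9, and O9 links S6 to C2. C2 bears two hydrogens and is bonded to C4. C4 and C3 share the triple bond, and C4 bears no substituent beyond C2 and C3. The benzene ring is a six-membered ring, and its cyano group stands meta to the carbon attached to C3. The ring, its cyano group and the methyl group on S6 stay outside the list of bonds that change.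

The reacting atoms S6, O9, C2, C4 and C3 form a ring of five atoms at the saddle point. C3-S6 forms, joining the sulfur to the alkyne carbon that bears the benzene ring. C2-O9 breaks, parting the oxygen from the methylene carbon. C4-C2 rises to a double bond, O9-S6 rises to a double bond, and C3-C4 drops from the triple bond of the reactant to a double bond. What is new in `[CH2:2]=[C:4]=[C:3](c1cccc(C#N)c1)[S@:6](C)=[O:9]` is an allene spanning C3, C4 and C2, with a terminal methylene at C2, and a sulfoxide sulfur S6 drawn as a stereocentre; C3 now bears S6 and the benzene ring.

Geometries from B3LYP-D3(BJ)/def2-SVP; on them electronic energies in the gas phase, barriers from the reactant at its lowest located minimum. This step's barrier reads 21.2 kcal/mol at B3LYP-D3(BJ)/def2-SVP and 21.4 kcal/mol at ωB97M-V/def2-TZVP, a move by +0.2 kcal/mol. Over 65 steps of the class, computed alike, that change has a median of +1.4 kcal/mol; its middle eight tenths run from 0.0 kcal/mol to +2.8 kcal/mol: this step lies inside that span. Add the class's median to a barrier at B3LYP-D3(BJ)/def2-SVP: in eight of ten or more of these steps the sum lay within 1.4 kcal/mol of the barrier at ωB97M-V/def2-TZVP; on a next step of the class allow for as much. On this step itself 21.2 kcal/mol with the median added gives 22.6 kcal/mol, 1.2 kcal/mol from the 21.4 kcal/mol at ωB97M-V/def2-TZVP: within that allowance; without the median added the miss is 0.2 kcal/mol; this step is one of the 65 steps counted.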